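Problem as set: ethene adds into a ring bond of a four-membered cyclic ether ketone, `CC1(C)O[CH:5](C)[C:4]1=O.[CH2:2]=[CH2:9]>>CC1(C)O[CH:5](C)[CH2:2][CH2:9][C:4]1=O`. How high is the barrier, and which of the two new carbon-carbon bonds is further along at the transition state? The convention for the answer: the level is B3LYP-D3/TZVP in the gas phase and the energies are given in electronic energy, unless something else is named; a barrier is counted from the separate reactants, each as the data set optimised it on its own. The RGD1 data set gives the energies, at B3LYP-D3/TZVP; ours, on the set's geometries, are the bond orders and charges, at B3LYP-D3(BJ)/def2-SVP; the set assigned the saddle point to this reaction with a trained classifier, and it reports no path followed from it at a DFT level.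

Solution. I begin by reading the drawings. The reactant `C[CH:5]1OC(C)(C)[C:4]1=O` is a ring of four atoms: the ether oxygen, a carbon with two methyl groups, the carbonyl carbon C4, and C5, which bears a hydrogen and a methyl group and is bonded to the oxygen. The partner is `[CH2:2]=[CH2:9]`, with carbons C2 and C9. In the product `C[CH:5]1[CH2:2][CH2:9][C:4](=O)C(C)(C)O1` these two carbons sit between C5 and C4, so the ring has six atoms. The bookkeeping is short. C5-C4 breaks. C5-C2 forms. C9-C4 forms. C9-C2 drops to a single bond. The four reacting atoms make a ring of four at the transition state.

Now the questions: how stretched is the old bond, how close are the new contacts, and what does it cost?

From the structures alone, the forecaster reasoned that swapping one sigma bond and a pi bond for two sigma bonds should have no good orbital arrangement in a tight, symmetric geometry. It reasoned that the ring bond would be weakened by the small ring, by the carbonyl group at one end, and by the oxygen and methyl group at the other end. The forecaster thought that ethene would attach at C5 while the old ring bond was strongly stretched. The forecaster argued that the product should lie well below the reactants and that this would pull the transition state somewhat toward the reactant side. It still expected the cost to exceed ordinary pericyclic values, because a carbon-carbon sigma bond would have to be almost given up before the new bonds repay anything.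

For the geometry, the calculation gives C5-C2 at 2.41 Å and C9-C4 at 1.87 Å and C5-C4 at 1.97 Å at the transition state. On the new contact at C5: the forecast of 2.15 Å for C5-C2 was 0.26 Å too short. On the old ring bond: the forecast of 2.20 Å for C5-C4 was 0.23 Å too long.

Distances are one view; bond orders are the other. A note on terms: by bond order is meant the Wiberg bond order in the IAO basis, by charge the IAO charge, at B3LYP-D3(BJ)/def2-SVP on the data set's geometries. The calculation gives C5-C2 with a bond order of 0.20 at the transition state and C9-C4 with a bond order of 0.50. The ring bond appears as C5-C4 with a bond order of 0.46, and the ethene bond as C9-C2 with a bond order of 1.31. On how far each new bond has come: C5-C2 has made 21% of its change in bond order, and C9-C4 has made 51% of its change in bond order. Comparing the two directly: at the transition state, C9-C4 is further along than C5-C2. For the breaking bond against the carbonyl-side bond: at the transition state, C9-C4 and C5-C4 are about equally far along. As an overall measure, the calculation gives a synchronicity of 0.75 at the transition state.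

The charges tell where the electrons sit on the carbonyl side: the calculation gives C4 with a charge of 0.31 e at the transition state and C9 with a charge of -0.31 e.

Now the energies. The calculation gives a barrier of 61.0 kcal/mol in electronic energy at B3LYP-D3/TZVP in the gas phase (above the separate reactants, each as the data set optimised it on its own). On the height: the blind forecast of 55.0 kcal/mol for the barrier in electronic energy at B3LYP-D3/TZVP in the gas phase (above the separate reactants, each as the data set optimised it on its own) was 6.0 kcal/mol too low. For the two sides, the calculation gives a -40.7 kcal/mol reaction energy in electronic energy at B3LYP-D3/TZVP in the gas phase (between the molecules of the two sides, each as the data set optimised it on its own). The way back has a reverse barrier in electronic energy at B3LYP-D3/TZVP in the gas phase (above the product as the data set optimised it on its own) that comes to 101.7 kcal/mol.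

The answer: a barrier of 61.0 kcal/mol in electronic energy at B3LYP-D3/TZVP in the gas phase (above the separate reactants, each as the data set optimised it on its own); C9-C4 further along than C5-C2 at the transition state.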